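Question: how high is the barrier of this reaction, and how closely can a class of related reactions tell it before the case itself is treated?

Begin with the drawings. The reactant is `C[CH:3]([O:2]O)[CH:7](O)[CH3:8]`, the product `C[CH:3]([CH3:8])[CH:7](O)[O:2]O`. In the reactant C3 and C7 are joined to one another. C3 carries the hydroperoxy group through O2, besides a methyl group and a hydrogen. C7 carries a hydroxyl group, a hydrogen and the methyl carbon C8. In the product the two migrating groups have changed places. O2 now stands on C7, beside the hydroxyl group, and C8 now stands on C3, which thus bears two methyl groups. Four bonds are involved. C3-O2 breaks and C7-C8 breaks; C7-O2 forms and C3-C8 forms. The link between C3 and C7 is drawn single on both sides. The reacting atoms C3, O2, C7 and C8 form a ring of four atoms at the transition state.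

What does this double migration cost? On the convention, what follows is electronic energy at ωB97M-V/def2-TZVP on geometries from B3LYP-D3(BJ)/def2-SVP in the gas phase wherever nothing else is named, with each barrier counted from the minimum at the reactant end of the path. For this reaction the calculation finds a barrier of 86.7 kcal/mol in electronic energy above the minimum at the reactant end of the path at ωB97M-V/def2-TZVP//B3LYP-D3(BJ)/def2-SVP in the gas phase. Between the two ends there is a reaction energy of -3.1 kcal/mol in electronic energy between the minima at the two ends of the path at ωB97M-V/def2-TZVP//B3LYP-D3(BJ)/def2-SVP in the gas phase.

Now to the question of what was available without treating the case itself. Which reactions serve as the basis of comparison?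

What makes these reactions one class: C3-C8 and C7-O2 form, and C7-C8 and C3-O2 break; one reactant molecule; the RGD1 data set, computed anew at B3LYP-D3(BJ)/def2-SVP. Nothing else is shared by rule. The numbers of the class are counted over the 57 reactions of this class from the RGD1 data set that we have computed anew, each with a path of our own that joins its two ends.

The anchor is a median barrier of the class of 86.7 kcal/mol in electronic energy above the minimum at the reactant end of the path. Beside it stands a median reaction energy of the class of -4.1 kcal/mol in electronic energy. How does the card do for the present reaction? Here the class card's estimate of 86.6 kcal/mol for the barrier in electronic energy above the minimum at the reactant end of the path at ωB97M-V/def2-TZVP//B3LYP-D3(BJ)/def2-SVP in the gas phase, made without this reaction, came out 0.1 kcal/mol too low. How good is such a procedure over the counted set? It shows a mean absolute error of 4.1 kcal/mol for the card's own estimate of the barrier in electronic energy (the median of the other members), each member left out in turn.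

The lengths remain. Where do the two oxygen bonds lie among the counted transition states? The forming one runs between a 10th-percentile C7-O2 length of 1.96 Å at the transition states of the class and a 90th-percentile C7-O2 length of 2.48 Å. For the breaking one there is a 10th-percentile C3-O2 length of 1.93 Å.

For the present case the four bonds are taken in turn, the estimate and then the optimised saddle point. For the new carbon-carbon bond, the class card's estimate of 2.16 Å for C3-C8 at the transition state, made without this reaction, came out 0.10 Å too long; the saddle point has C3-C8 measuring 2.06 Å at the transition state. For the new carbon-oxygen bond, the class card's estimate of 2.38 Å for C7-O2 at the transition state, made without this reaction, came out 0.04 Å too short; the optimised structure has C7-O2 measuring 2.42 Å at the transition state. For the carbon-carbon bond that is given up, the class card's estimate of 2.23 Å for C7-C8 at the transition state, made without this reaction, came out 0.18 Å too long; its computed value is C7-C8 measuring 2.05 Å at the transition state. For the carbon-oxygen bond that is given up, the class card's estimate of 2.17 Å for C3-O2 at the transition state, made without this reaction, came out 0.06 Å too short; the saddle point shows C3-O2 measuring 2.23 Å at the transition state.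

How far have the bonds changed at that point? As to the measure, the bond orders are of Wiberg's kind, in the IAO basis, at B3LYP-D3(BJ)/def2-SVP. Of the two new bonds, at the transition state, C3-C8 is further along than C7-O2. Around the carbon C7, at the transition state, C7-C8 is further along than C7-O2. Along the path as a whole, this is a central transition state.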